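You asked me this: when `[O-][N+]#CC(F)(F)F` meets `CC(=O)OC1=CCCC1`, which end of the first molecule lands on which carbon of the ring, and how high is the barrier for each choice?

Let us start with what the drawings tell us, atom by atom. Here is the first molecule with its reacting atoms labelled: `FC(F)(F)[C:7]#[N+:4][O-:9]`. It has a chain of three reacting atoms, C7, N4 and O9. C7 carries the trifluoromethyl group and is drawn with a triple bond to N4. N4 bears a formal plus charge, and O9, at the end of the chain, bears a formal minus charge. Now the second molecule, again with labels: `CC(=O)O[C:8]1=[CH:6]CCC1`. It is a ring of five carbons with one double bond, between C8 and C6. C8 carries the acetoxy group, attached through the ester oxygen. C6 carries a hydrogen.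

Each molecule therefore offers two ends. C7 and O9 are the ends of the first, and C8 and C6 are the ends of the second. Two pairings are possible, and those are the two paths we have to compare.

One pairing, the path with the acetoxy-bearing carbon at oxygen, is written `FC(F)(F)[C:7]#[N+:4][O-:9].CC(=O)O[C:8]1=[CH:6]CCC1>>CC(=O)O[C@@:8]12CCC[C@@H:6]1[C:7](C(F)(F)F)=[N:4][O:9]2`. On this path C7-C6 forms and O9-C8 forms. The other pairing, the path with the acetoxy-bearing carbon at carbon, is written `FC(F)(F)[C:7]#[N+:4][O-:9].CC(=O)O[C:8]1=[CH:6]CCC1>>CC(=O)O[C@:8]12CCC[C@H:6]1[O:9][N:4]=[C:7]2C(F)(F)F`. On that path C7-C8 forms and O9-C6 forms. Two bonds form in each case, and a new ring of five atoms closes in both products. The bond C6-C8 drops to a single bond on either path, and C7-N4 drops from a triple to a double bond.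

What might one expect from these drawings alone? The forecaster reasoned that the trifluoromethyl group would make C7 a strongly electrophilic end. It reasoned that the acetoxy group would push electron density through the double bond and leave C6 as the nucleophilic end. The forecaster thought that the largest orbital coefficients would meet in the pairing of C7 with C6 and O9 with C8. The forecaster judged that the slim oxygen end would tolerate the ester group on C8 better than the carbon bearing the trifluoromethyl group. The forecaster expected that these effects would reinforce each other and that the path with the acetoxy-bearing carbon at oxygen would have the lower barrier by a clear gap.

The level here is ωB97M-V/def2-TZVP//B3LYP-D3(BJ)/def2-SVP in the gas phase and the kind of energy electronic energy, save where another is named; a barrier is measured from the separated molecules. The blind forecast that the acetoxy-bearing carbon at oxygen path would have the lower barrier holds: the barrier in electronic energy above the separated molecules at ωB97M-V/def2-TZVP//B3LYP-D3(BJ)/def2-SVP in the gas phase on the acetoxy-bearing carbon at carbon path, 12.3 kcal/mol, is higher than that on the acetoxy-bearing carbon at oxygen path, 8.1 kcal/mol. As for the size of the gap, the blind forecast of 4.0 kcal/mol for the gap by which the acetoxy-bearing carbon at oxygen path would lie below the other, both barriers taken in electronic energy above the separated molecules at ωB97M-V/def2-TZVP//B3LYP-D3(BJ)/def2-SVP in the gas phase, came out 0.2 kcal/mol too small, which counts as a hit.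

Now let us look at the structures behind those barriers, one path at a time. Each path passes through one transition state, and there the reacting atoms form a ring of five atoms. One saddle point shows 2.22 Å for C7-C6 and 2.60 Å for O9-C8 at the transition state of the acetoxy-bearing carbon at oxygen path. The rival saddle point shows 2.24 Å for C7-C8 and 2.38 Å for O9-C6 at the transition state of the acetoxy-bearing carbon at carbon path.

Before we ask how far the new bonds have come, one convention: the bond orders are of Wiberg's kind, in the IAO basis, at B3LYP-D3(BJ)/def2-SVP. Take the same path as before. C7-C6 has covered 27% of the way to its product bond order at the transition state of the acetoxy-bearing carbon at oxygen path, and O9-C8 has covered 15% of the way to its product bond order. Now the rival path. C7-C8 has covered 29% of the way to its product bond order at the transition state of the acetoxy-bearing carbon at carbon path, and O9-C6 has covered 23% of the way to its product bond order. On the position of the saddle points along the way, the transition state is early in both paths.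

So we can answer your question. The acetoxy-bearing carbon at oxygen path is favoured over the acetoxy-bearing carbon at carbon path, of the paths computed. As a single difference, the barrier in electronic energy above the separated molecules at ωB97M-V/def2-TZVP//B3LYP-D3(BJ)/def2-SVP in the gas phase of the acetoxy-bearing carbon at oxygen path lies 4.2 kcal/mol below that of the acetoxy-bearing carbon at carbon path.

Two further comparisons are worth having. Turning to the products, the reaction energy in electronic energy between the separate, relaxed molecules of the two sides at ωB97M-V/def2-TZVP//B3LYP-D3(BJ)/def2-SVP in the gas phase on the acetoxy-bearing carbon at oxygen path, -65.9 kcal/mol, is lower than that on the acetoxy-bearing carbon at carbon path, -59.4 kcal/mol. For the level used for the geometries, the barrier in electronic energy above the separated molecules at B3LYP-D3(BJ)/def2-SVP in the gas phase on the acetoxy-bearing carbon at oxygen path, 2.6 kcal/mol, is lower than that on the acetoxy-bearing carbon at carbon path, 6.2 kcal/mol.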